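Student: How high is the barrier of this step, and what does each level of theory give for it?

Tutor: Let us begin with the drawn structures. One reactant is `[O:4]=[C:8]=[CH2:1]`, in which C8 stands between the methylene carbon C1 and the oxygen O4. The other is `C=C(C)[CH:5]([OH:2])[NH2:6]`. Its carbon C5 carries three groups: the hydroxyl group with O2 and H2, the amino group with N6, and a vinyl group that bears a methyl branch. The products are `C=C(C)[CH:5]=[O:2]` and `[CH3:1][C:8](=[O:4])[NH2:6]`.

Now read off which bonds must change. In the amide, N6 sits on C8, so C8-N6 forms, and N6-C5 breaks. The hydrogen H2 ends on the former methylene carbon: C1-H2 forms and H2-O2 breaks. In the aldehyde, C5-O2 rises to a double bond, and in the amide C1-C8 drops to a single bond. That makes two bonds that form and two that break in the same step. At the saddle point six of the seven named atoms form a ring, namely C1, C8, N6, C5, O2 and H2; O4 stands outside that ring.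

The structures tell us which bonds change; they give no height for the climb. How high is it, and what does each level give for it? A word on bookkeeping comes before any energy: barriers are counted from the separated molecules; unless something else is named they are given in electronic energy, in the gas phase, at B3LYP-D3(BJ)/def2-SVP.

The levels can now be taken one after another: with the saddle point and the minima on both sides kept as optimised at B3LYP-D3(BJ)/def2-SVP, the barrier in electronic energy above the separated molecules in the gas phase comes to 2.5 kcal/mol at B3LYP-D3(BJ)/def2-SVP, 11.0 kcal/mol at M06-2X/def2-TZVP and 11.2 kcal/mol at ωB97M-V/def2-TZVP. For the change of level itself, going from B3LYP-D3(BJ)/def2-SVP to M06-2X/def2-TZVP//B3LYP-D3(BJ)/def2-SVP, in electronic energy in the gas phase, raises the barrier, counted from the separated molecules, by 8.5 kcal/mol. Then comes the third level: going from B3LYP-D3(BJ)/def2-SVP to ωB97M-V/def2-TZVP//B3LYP-D3(BJ)/def2-SVP, in electronic energy in the gas phase, raises the barrier, counted from the separated molecules, by 8.7 kcal/mol.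

And where do the products lie against the reactants? At the geometry's own level the calculation finds a reaction energy in electronic energy between the separate, relaxed molecules of the two sides at B3LYP-D3(BJ)/def2-SVP in the gas phase that comes to -35.8 kcal/mol. The single points of the next level yield a reaction energy in electronic energy between the separate, relaxed molecules of the two sides at M06-2X/def2-TZVP//B3LYP-D3(BJ)/def2-SVP in the gas phase that comes to -30.0 kcal/mol. The remaining level has a reaction energy in electronic energy between the separate, relaxed molecules of the two sides at ωB97M-V/def2-TZVP//B3LYP-D3(BJ)/def2-SVP in the gas phase that comes to -31.4 kcal/mol.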